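The bonds to be made and broken lie in this reaction, `Brc1ccc([N+:2]([BH3-:5])=[CH2:1])cc1>>Brc1ccc([N:2]([BH2:5])[CH3:1])cc1`: H5-C1 forms and B5-H5 breaks. As drawn, from left to right, this step is a hydride shift from boron to carbon in the Lewis adduct of a borane and an imine. The step starts from the Lewis adduct of the borane and the imine, and the B-N bond stays; the saddle point and the path are computed here for that adduct alone, in the gas phase.

In the reactant, N2 bears a formal positive charge and has three partners: C1 through a double bond, B5 through a single bond, and a carbon of a benzene ring. The bromine stands on the ring carbon opposite the one that bears N2. C1 is a methylene end with two hydrogens. B5 bears a formal negative charge and three hydrogens, and H5 is one of them. In the step, H5 passes from B5 to C1, and C1-N2 drops to a single bond. In the product, C1 is the carbon of a methyl group, with the former H5 as its third hydrogen. B5 has two hydrogens and N2 as its three partners, and it carries no formal charge. N2 carries none either, and it now has three single bonds.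

The level is B3LYP-D3(BJ)/def2-SVP throughout, and the kind of energy is electronic; no structure was relaxed in a solvent model: each such model acts on the gas-phase geometries as they are; the zero of every barrier is the reactant at its lowest located minimum. This step's barrier is 26.4 kcal/mol in the gas phase and 28.0 kcal/mol in a conductor-like polarizable continuum model of toluene; the shift with the change of medium is +1.6 kcal/mol. Taking the 108 counted steps of the class together, the shifts centre on a median of +1.4 kcal/mol, with eight of ten inside +1.0 kcal/mol to +1.8 kcal/mol; this step, itself counted, lies within that span. With a further step of the class in view, the barrier in the gas phase plus 1.4 kcal/mol serves as the estimate of the one in the conductor-like model of toluene; the margin on that is 0.4 kcal/mol (so far does the span reach from its median); the margin is on the shift alone, not on how true the continuum model is. For the step at hand, 26.4 kcal/mol plus 1.4 kcal/mol gives 27.8 kcal/mol; the barrier computed in the conductor-like model of toluene is 28.0 kcal/mol, so that 0.2 kcal/mol lies between the two, inside the margin; the barrier in the gas phase, left as it is, lies 1.6 kcal/mol from the value computed in the conductor-like model of toluene.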